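Which way and how far is the barrier of this step corrected, `C[BH-:9](C)[O+:6]=[C:3](C)CC1OCCO1>>C[B:9](C)[O:6][C@H:3](C)CC1OCCO1`?

Let us start at the atoms: H9-C3 has to be made, and B9-H9 has to be broken. As drawn, from left to right, this step is a hydride shift from boron to carbon in the Lewis adduct of a borane and a carbonyl compound.

Take the reactant one atom at a time. B9 carries two methyl groups and H9, and its fourth bond goes to O6. The drawing gives B9 a formal negative charge and O6 a formal positive charge, one on each end of B9-O6. O6 is also joined to C3 by a double bond. C3, the carbonyl carbon, bears a methyl group and a methylene group. That methylene group links C3 to a five-membered dioxolane ring, at the ring carbon that lies between the two ring oxygens. This ring carries no label and is drawn the same on both sides of the arrow, as are the methyl groups on B9 and C3.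

The reacting atoms are therefore B9, O6 and C3 in a row, plus H9. H9 is bonded to one end of that row in the reactant and to the other end in the product.

In the product, H9-C3 is the new bond and B9-H9 is lost. C3-O6 drops to a single bond, while B9-O6 is drawn single on both sides of the arrow. C3 now bears the former H9, O6, the methyl group and the methylene group, four different substituents, and the drawing gives it one defined configuration. B9 now bears its two methyl groups and O6, with no formal charge. O6 bears B9 and C3, and its formal charge is gone as well.

Counted from the reactant at its lowest located minimum; in this class one molecule passes through the saddle point; all at B3LYP-D3(BJ)/def2-SVP in the gas phase, the geometries and harmonic frequencies too. The energy that vibrations keep at absolute zero, the zero-point energy, differs between starting point and saddle point: that difference is added. In electronic energy 13.3 kcal/mol, with zero-point energy 12.3 kcal/mol: this reaction's correction comes to -1.0 kcal/mol. 177 reactions counted for the class: a median correction of -0.9 kcal/mol, four in five between -1.2 kcal/mol and -0.7 kcal/mol. Taking 0.9 kcal/mol off the electronic barrier of each of these reactions gave the one with zero-point energy to within 0.3 kcal/mol in at least four cases in five: the margin to keep. What the median correction gives here, 12.4 kcal/mol, misses the computed 12.3 kcal/mol by 0.1 kcal/mol: inside the margin.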